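In `CO[C:1]1=[CH:5][CH:2]=[CH:7]C1.c1coc(C[CH:3]=[O:9])n1>>CO[C@:1]12C[C@H:7]([CH:2]=[CH:5]1)[O:9][C@@H:3]2Cc1ncco1` a methoxy group sits on C1, one end of the diene C1, C5, C2, C7, and a ring methylene joins C7 back to C1 in a five-membered ring. The aldehyde carbon C3 carries a methylene that leads to the oxazole ring, and O9 is the carbonyl oxygen. The step drawn here, read from left to right, is a hetero-Diels-Alder reaction of a diene with a heterodienophile. Two bonds form, C1-C3 and C7-O9. C3-O9 drops to a single bond, C1-C5 and C2-C7 drop to single bonds, and C5-C2 rises to a double bond. At the transition state the reacting atoms form a ring of six atoms, in the endo arrangement.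

From the structures, the forecaster reasoned that a carbonyl group without strong activation should be a sluggish partner for a neutral diene. It reasoned that the forming carbon-oxygen bond would be weak in the transition state. The forecaster judged the pairing of C1 with C3 to be electronically mismatched, so the methoxy group would give little help. The forecaster reasoned that turning two pi bonds into two sigma bonds would release energy. It expected the loss of the strong carbon-oxygen pi bond and of the methoxy group's conjugation with the diene to offset part of that gain.

The setting, unless another is named: electronic energy, ωB97M-V/def2-TZVP//B3LYP-D3(BJ)/def2-SVP, the gas phase, with a barrier measured from the separated molecules. The calculation finds a 19.6 kcal/mol barrier in electronic energy above the separated molecules at ωB97M-V/def2-TZVP//B3LYP-D3(BJ)/def2-SVP in the gas phase. The blind forecast of 29.0 kcal/mol for the barrier in electronic energy above the separated molecules at ωB97M-V/def2-TZVP//B3LYP-D3(BJ)/def2-SVP in the gas phase proved 9.4 kcal/mol too high.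

The first correction gives a 21.7 kcal/mol barrier in electronic energy with zero-point energy above the separated molecules at ωB97M-V/def2-TZVP//B3LYP-D3(BJ)/def2-SVP in the gas phase. The enthalpy of activation is the heat content of the transition state minus that of the starting point, with vibrational and thermal energy and the pressure-volume term included. The ladder goes on with a 20.8 kcal/mol barrier in enthalpy above the separated molecules at ωB97M-V/def2-TZVP//B3LYP-D3(BJ)/def2-SVP in the gas phase. Next comes a 35.9 kcal/mol barrier in free energy (harmonic, 1 atm) above the separated molecules at ωB97M-V/def2-TZVP//B3LYP-D3(BJ)/def2-SVP in the gas phase. Its variant for the soft vibrations is a 36.3 kcal/mol barrier in free energy (low modes after Grimme, 1 atm) above the separated molecules at ωB97M-V/def2-TZVP//B3LYP-D3(BJ)/def2-SVP in the gas phase. Changing the standard state gives a 34.0 kcal/mol barrier in free energy (harmonic, 1 M) above the separated molecules at ωB97M-V/def2-TZVP//B3LYP-D3(BJ)/def2-SVP in the gas phase. The low-mode variant then stands at a 34.4 kcal/mol barrier in free energy (low modes after Grimme, 1 M) above the separated molecules at ωB97M-V/def2-TZVP//B3LYP-D3(BJ)/def2-SVP in the gas phase.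

The count can also start from the complex that the two partners form. That zero gives a 22.6 kcal/mol barrier in electronic energy above the complex of the two partners at ωB97M-V/def2-TZVP//B3LYP-D3(BJ)/def2-SVP in the gas phase. The same start also yields a 26.7 kcal/mol barrier in free energy (harmonic, 1 M) above the complex of the two partners at ωB97M-V/def2-TZVP//B3LYP-D3(BJ)/def2-SVP in the gas phase. The two zeros can also be compared at the level used for the geometry. Counted from the complex of the two partners the barrier in electronic energy at B3LYP-D3(BJ)/def2-SVP in the gas phase is 5.7 kcal/mol higher than counted from the separated molecules. The depth of the complex is no sharp number here: in a double-zeta basis close partners borrow each other's basis functions, and that lowers both the complex and the transition state by a few kcal/mol against the separated molecules.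

Concerning where the step leads, the blind forecast of -14.0 kcal/mol for the reaction energy in electronic energy between the separate, relaxed molecules of the two sides at ωB97M-V/def2-TZVP//B3LYP-D3(BJ)/def2-SVP in the gas phase proved 2.6 kcal/mol too low. The step ends with a reaction energy that comes to -11.4 kcal/mol in electronic energy between the separate, relaxed molecules of the two sides at ωB97M-V/def2-TZVP//B3LYP-D3(BJ)/def2-SVP in the gas phase. The path has a reaction energy that comes to -7.4 kcal/mol in electronic energy between the minima at the two ends of the path at ωB97M-V/def2-TZVP//B3LYP-D3(BJ)/def2-SVP in the gas phase. The geometry level gives a reaction energy that comes to -2.0 kcal/mol in electronic energy between the minima at the two ends of the path at B3LYP-D3(BJ)/def2-SVP in the gas phase.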